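`C[C:8]#[C:7]C.FC(F)[S:6][OH:3]`

C8-H3 forms, C7-S6 forms and O3-H3 breaks in the reaction as drawn: `C[C:8]#[C:7]C.FC(F)[S:6][OH:3]>>C/[CH:8]=[C:7](\C)[S@:6](C(F)F)=[O:3]`.

The step drawn here, read from left to right, is a syn addition of a sulfenic acid to an alkyne over five centres, giving the vinyl sulfoxide.

What are the two molecules? `C[C:8]#[C:7]C` is an alkyne with one methyl group on C7 and one on C8. `[OH:3][S:6]C(F)F` is the sulfenic acid: S6 carries a difluoromethyl group and O3, and O3 carries H3.

Which atom takes which partner? H3 passes from O3 to C8, and S6 joins C7, the other alkyne carbon.

What sits at the reacting atoms in the product? C8-C7, a triple bond in the alkyne, is drawn as a double bond, with H3 and a methyl group on C8, S6 and a methyl group on C7, and the two methyl groups cis; S6-O3, a single bond in the sulfenic acid, is also drawn as a double bond. S6 bears C7, the difluoromethyl group and the sulfoxide oxygen O3, and is a stereocentre, drawn in one configuration.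

The zero of every barrier is the separated molecules; all barriers rest on electronic energies from B3LYP-D3(BJ)/def2-SVP; no structure was relaxed in a solvent model: each such model acts on the gas-phase geometries as they are.

For this step a barrier of 11.9 kcal/mol in the gas phase stands beside one of 13.3 kcal/mol in a conductor-like polarizable continuum model of toluene: a change of +1.4 kcal/mol.

In the class as counted, 338 steps, eight of ten shifts lie from +1.4 kcal/mol to +2.1 kcal/mol, around a median of +1.8 kcal/mol; this step belongs to those counted and lies at the lower edge of that span.

When a further step of the class is taken up, add 1.8 kcal/mol to its barrier in the gas phase to estimate the one in the conductor-like model of toluene, in most cases within 0.4 kcal/mol (so far does the span reach from its median); the margin is as wide as the shift scatters in the class and says nothing of a model's accuracy.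

Taking this step as the case, 11.9 kcal/mol plus 1.8 kcal/mol is 13.7 kcal/mol, and the calculation in the conductor-like model of toluene has 13.3 kcal/mol, so that 0.4 kcal/mol lies between the two, inside the margin; the barrier in the gas phase, left as it is, lies 1.4 kcal/mol from the value computed in the conductor-like model of toluene.

How often such an estimate holds was counted on some computed cases of the class; for further cases it may hold less often.

With the geometries unchanged, a better level, ωB97M-V/def2-TZVP, gives this step a gas-phase barrier of 19.0 kcal/mol.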